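The tert-butyl member: `O=c1o[cH:5][cH:6][cH:7][c:2]1F.CC(C)(C)[C:9]#[CH:8]>>CC(C)(C)[C:9]1=[CH:8][C@@H:5]2OC(=O)[C@@:2]1(F)[CH:7]=[CH:6]2`

The 4-methoxyphenyl member: `O=c1o[cH:5][cH:6][cH:7][c:2]1F.COc1ccc([C:9]#[CH:8])cc1>>COc1ccc([C:9]2=[CH:8][C@H:5]3OC(=O)[C@:2]2(F)[CH:7]=[CH:6]3)cc1`

The pair shown is made of two reactions of a single class: from left to right as drawn, a Diels-Alder reaction of a 2-pyrone with an alkyne each time.

Both members start from the one pyrone, `O=c1o[cH:5][cH:6][cH:7][c:2]1F`. Its ring runs C2, C7, C6, C5, then the ring oxygen and the carbonyl carbon, which closes back onto C2, and the fluorine is on C2. The other molecule on the left-hand side is a terminal alkyne, `CC(C)(C)[C:9]#[CH:8]` in the tert-butyl member and `COc1ccc([C:9]#[CH:8])cc1` in the 4-methoxyphenyl member: C8 carries a hydrogen, C9 carries the group.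

The right-hand side of each member is one bicyclic molecule. Two new bonds are there, C2-C9 and C5-C8, the same pair in both members. C2 and C5 are now the bridgeheads, joined by three two-atom bridges: C7-C6, C9-C8, and the carbonyl carbon with the ring oxygen. As drawn, no bond is lost outright, but orders change. C2-C7 and C6-C5 each drop to a single bond, and C7-C6 rises to a double bond. C9-C8, triple on the left-hand side, is a double bond on the right-hand side.

The one changed group is the one on C9: tert-butyl in one member, 4-methoxyphenyl in the other. So it stands directly on an atom whose bonds change, on both sides. On the left-hand side C9 is the alkyne carbon bearing it. On the right-hand side C9 is an alkene carbon bonded to C2, the fluorine-bearing bridgehead. In the 4-methoxyphenyl member, the methoxy group stands para to the ring carbon bound to C9.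

Two reaction energies within 1.0 kcal/mol of each other are too close to call; otherwise the more negative one is named as the lower; the same structures, optimised at B3LYP-D3(BJ)/def2-SVP, are used for both kinds of energy, and the harmonic frequencies come from that level; right-hand side less left-hand side, taken between the separate, relaxed molecules of the two sides: that is either member's reaction energy; only the kind of energy changes; level and medium stay B3LYP-D3(BJ)/def2-SVP and the gas phase; each free energy is that of ideal gases at 1 atm and 298.15 K; a product that is one molecule has less free motion than the two reactants had, and only the free energy counts that loss of entropy.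

For the reaction energy in electronic energy the calculation returns -39.2 kcal/mol for the tert-butyl member and -37.5 kcal/mol for the 4-methoxyphenyl member; the tert-butyl member's reaction energy is the lower of the two, by 1.7 kcal/mol.

In free energy the reaction energy of the tert-butyl member is -21.1 kcal/mol and that of the 4-methoxyphenyl member -19.5 kcal/mol, so that the tert-butyl member lies 1.6 kcal/mol lower.

The difference, the 4-methoxyphenyl member's reaction energy less the tert-butyl member's, is itself a reaction energy: that of a formal exchange, the 4-methoxyphenyl member's reaction run forwards and the tert-butyl member's run backwards.

On going from electronic energy to free energy the reaction energy of the tert-butyl member shifts by +18.1 kcal/mol, the one of the 4-methoxyphenyl member by +18.0 kcal/mol; the difference was +1.7 kcal/mol and becomes +1.6 kcal/mol: a change of 0.1 kcal/mol.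

For 533 pairs from 315 reactions of the class, this change of the kind of energy shifts a reaction energy by 17.9 kcal/mol and the difference within a pair by 0.6 kcal/mol, median sizes; in eight pairs out of ten the difference changes by at most 1.9 kcal/mol; ranking is possible in electronic energy for 414 pairs: in free energy the ranking comes out the same in 359, opposite in 2, too close to call in 53; this pair was itself counted.

On a further pair from this class, take the difference in free energy to be its value in electronic energy: within 1.9 kcal/mol of that value eight times out of ten; the ranking is kept in 359 of 414 ranked pairs; single reaction energies are shifted at least twice as much, 17.9 kcal/mol against 0.6 kcal/mol in the median; agreement between the two settings is counted; the accuracy of the harmonic treatment is a separate matter.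

For this pair the rule is off by 0.1 kcal/mol, a miss within the 1.9 kcal/mol that covers eight pairs in ten; the ranking is the same both times: the tert-butyl member lies lower in electronic energy and in free energy.

How often such an estimate holds was counted on some computed cases of the class; for further cases it may hold less often.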